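The reactant `N#CC[C:4]#[C:2][CH2:1][O:8][CH:3]=[CH2:7]` is an ether. On one side of O8 sits a vinyl group, made of C3 and its terminal methylene C7. On the other side sits the methylene C1, which is attached to the alkyne carbon C2. The second alkyne carbon, C4, carries a methylene group that ends in a cyano group. Counting from C7 through C3, O8, C1 and C2 to C4 gives a chain of six atoms, and the two ends of this chain are not bonded in the reactant. In the product `N#CC[C:4]([CH2:7][CH:3]=[O:8])=[C:2]=[CH2:1]` they are. C7-C4 forms and O8-C1 breaks. Within the chain, C3-O8 rises to a double bond and C7-C3 drops to a single bond, so an aldehyde stands where the vinyl ether was. C1-C2 rises to a double bond, and the triple bond C2-C4 is drawn as a double bond in the product, so the three carbons C1, C2 and C4 make up an allene. At the transition state the reacting atoms form a ring of six atoms.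

From the structures one would expect a single passage through this ring, with both bond changes coupled and no hidden intermediate. The forecaster reasoned that the ether bond should break ahead of the closing of the carbon-carbon bond, since the lone pairs on oxygen were thought to support a partly dissociated geometry. It reasoned further that the alkyne end would be a reluctant partner for the new bond. The transition state was expected to be central on the path. For the barrier, the forecaster argued that the new carbonyl group should pay for the lost ether bond, while turning a triple bond into an allene should cost something. The cyanomethyl group on C4 was expected to matter little.

Two conventions come before the numbers: unless something else is named, an energy here is an electronic energy at B3LYP-D3(BJ)/def2-SVP in the gas phase, and a barrier is counted from the minimum at the reactant end of the path, and by bond order is meant the Wiberg bond order in the IAO basis, by charge the IAO charge. The climb from the reactant comes out as a 27.3 kcal/mol barrier in electronic energy above the minimum at the reactant end of the path at B3LYP-D3(BJ)/def2-SVP in the gas phase. On the same geometries the second method gives a 31.2 kcal/mol barrier in electronic energy above the minimum at the reactant end of the path at ωB97M-V/def2-TZVP//B3LYP-D3(BJ)/def2-SVP in the gas phase. On the height of the climb, the blind forecast of 29.0 kcal/mol for the barrier in electronic energy above the minimum at the reactant end of the path at B3LYP-D3(BJ)/def2-SVP in the gas phase came out 1.7 kcal/mol too high, which counts as a hit. Where on the path does the top lie? In the calculation, the transition state comes at 40% of the stretch of the path in which the bonds change. As to its position, the blind forecast that the transition state would be central does not hold: judged by how far the bond changes have come, the transition state is early.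

Past the top, the two ends of the chain and the ether bond are the things to watch: 49% into the stretch of the path in which the bonds change, the electronic energy at B3LYP-D3(BJ)/def2-SVP in the gas phase stands at 25.3 kcal/mol above the minimum at the reactant end of the path; C7-C4 is 1.95 Å long (bond order 0.57), O8-C1 is 1.77 Å long (0.47). What remains to look at is the far end of the path, where the aldehyde and the allene stand as drawn: 99% into that stretch the energy stands at -6.7 kcal/mol; C7-C4 is 1.55 Å long (bond order 0.94), O8-C1 is 2.37 Å long (0.05). The blind forecast that the path would run in one stage holds: the path runs in one stage. The last question is the sequence of the two bonds. For the closing bond, C7-C4 is half changed at 45% of the stretch of the path in which the bonds change, and for the ether bond, O8-C1 is half changed at 49% of that stretch. Concerning that sequence, the blind forecast that O8-C1 would change before C7-C4 along the path stays open: the calculation does not settle it.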